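`C/[CH:7]=[N+:5](/C)[O-:2].CCC/[CH:1]=[CH:6]/C`

Five atoms make up the ring in which the bonds change: C7, N5 and O2 of one molecule, C1 and C6 of the other. The reaction as drawn runs `C/[CH:7]=[N+:5](/C)[O-:2].CCC/[CH:1]=[CH:6]/C>>CCC[C@@H:1]1[O:2][N:5](C)[C@@H:7](C)[C@H:6]1C`. As drawn, from left to right, this step is a 1,3-dipolar cycloaddition of a nitrone to an alkene.

In `C/[CH:7]=[N+:5](/C)[O-:2]`, C7 carries a methyl group and one hydrogen and is doubly bonded to N5. N5 carries the formal positive charge and a methyl group of its own, and it is singly bonded to O2, which carries the formal negative charge. In `CCC/[CH:1]=[CH:6]/C`, C1 and C6 are joined by the double bond; C1 carries a propyl group, C6 a methyl group, and each of the two carbons one hydrogen. Each end of the chain C7, N5, O2 meets one end of that double bond: C7 meets C6, and O2 meets C1. In `CCC[C@@H:1]1[O:2][N:5](C)[C@@H:7](C)[C@H:6]1C` both contacts are bonds, and the ring runs from O2 through N5, C7, C6 and C1 back to O2. Every group named above stays on its atom, and N5 and O2 carry no formal charge in that ring. C1, C6 and C7 are stereocentres there.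

Two bonds form, C7-C6 and O2-C1. C7-N5 drops to a single bond, and C6-C1 drops to a single bond. N5-O2 is drawn single on both sides. The calculation follows the exo transition state, with the methyl group on C6 as the reference group.

Unless something else is named, barriers are counted from the complex of the two partners and given in electronic energy, in the gas phase, at B3LYP-D3(BJ)/def2-SVP. The charges are IAO charges and the bond orders are of Wiberg's kind, in the IAO basis.

Along the path, the atoms to watch are C7 and C6 on one side of the ring and O2 and C1 on the other. At 25% of the stretch of the path in which the bonds change, the electronic energy at B3LYP-D3(BJ)/def2-SVP in the gas phase is 15.7 kcal/mol above the complex of the two partners, with C7-C6 at 2.52 Å (bond order 0.13), O2-C1 at 2.35 Å (0.13).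

Where does the transition state lie? The transition state is reached at 49% of the stretch of the path in which the bonds change.

How high is the barrier to that transition state? The calculation gives a barrier that comes to 20.7 kcal/mol in electronic energy above the complex of the two partners at B3LYP-D3(BJ)/def2-SVP in the gas phase. Beside it stands a barrier that comes to 25.0 kcal/mol in electronic energy above the complex of the two partners at ωB97M-V/def2-TZVP//B3LYP-D3(BJ)/def2-SVP in the gas phase.

How far have the bond changes come at this transition state? Judged by how far the bond changes have come at the transition state, 38% on average (under 40% early, over 60% late), the transition state is early; the per cent of the stretch says where it lies on the way, which is another measure. The path runs in one stage.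

Look once more at the pairs C7 with C6 and O2 with C1. At 77% of the stretch of the path in which the bonds change, the electronic energy at B3LYP-D3(BJ)/def2-SVP in the gas phase is 8.4 kcal/mol above the complex of the two partners, with C7-C6 at 1.84 Å (bond order 0.78), O2-C1 at 1.86 Å (0.67). From the point at 77% of that stretch the energy has 26.6 kcal/mol yet to fall to the minimum at the product end of the path. In the calculation the step has a reaction energy that comes to -18.2 kcal/mol in electronic energy between the minima at the two ends of the path at B3LYP-D3(BJ)/def2-SVP in the gas phase.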